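Start with what the drawing of `C/[C:6](=[N:3]\N)[C:7](N)=[N+:4]=[N-:5]` shows. C6 carries a methyl group and a double bond to N3, and N3 bears an amino group. C7, joined to C6, carries an amino group of its own and the diazo unit, with N4 drawn positive and the terminal N5 drawn negative. In the product `C[c:6]1[n:3](N)[n:5][n:4][c:7]1N` the atoms N3, C6, C7, N4 and N5 make up a ring, closed by a link between N3 and N5. So N3-N5 forms, and that is the only new bond. At the saddle point the reacting atoms form a ring of five atoms.

What has to be known before any energy is quoted? The convention: unless something else is named, an energy here is an electronic energy at B3LYP-D3(BJ)/def2-SVP in the gas phase, and a barrier is counted from the minimum at the reactant end of the path. The saddle point and the minima on both sides of it were optimised at that level, and every other level named below is a single point on those structures.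

How high is the climb to ring closure at the level that found the geometries? The calculation gives a barrier of 7.4 kcal/mol in electronic energy above the minimum at the reactant end of the path at B3LYP-D3(BJ)/def2-SVP in the gas phase. And where does the path end? The closed ring comes with a -25.1 kcal/mol reaction energy in electronic energy between the minima at the two ends of the path at B3LYP-D3(BJ)/def2-SVP in the gas phase.

A sceptic now asks how much these values belong to the molecule and how much to the level. Which way does the barrier go, and by how much, when the level is changed on the same structures?

Take the nearest level by name to begin with. It yields a barrier of 7.9 kcal/mol in electronic energy above the minimum at the reactant end of the path at B3LYP/def2-SVP//B3LYP-D3(BJ)/def2-SVP in the gas phase. For the shift, set against B3LYP-D3(BJ)/def2-SVP, B3LYP/def2-SVP//B3LYP-D3(BJ)/def2-SVP moves the barrier, counted from the minimum at the reactant end of the path, by 0.5 kcal/mol, which counts as about the same, both in electronic energy in the gas phase. The ring closure there has a -24.9 kcal/mol reaction energy in electronic energy between the minima at the two ends of the path at B3LYP/def2-SVP//B3LYP-D3(BJ)/def2-SVP in the gas phase.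

Next comes the remaining level. The single points return a barrier of 11.1 kcal/mol in electronic energy above the minimum at the reactant end of the path at M06-2X/def2-TZVP//B3LYP-D3(BJ)/def2-SVP in the gas phase, and for the whole step a -27.0 kcal/mol reaction energy in electronic energy between the minima at the two ends of the path at M06-2X/def2-TZVP//B3LYP-D3(BJ)/def2-SVP in the gas phase. What does that make of the barrier against the starting value? Set against B3LYP-D3(BJ)/def2-SVP, M06-2X/def2-TZVP//B3LYP-D3(BJ)/def2-SVP raises the barrier, counted from the minimum at the reactant end of the path, by 3.7 kcal/mol, both in electronic energy in the gas phase.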